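The heavy atoms of the bonds to be made and broken carry their labels in the reaction as drawn, `C=[C:9](C)[C:7](=O)[OH:3]>>C=[CH:9]C.O=[C:7]=[O:3]`: C9-H3 forms, while O3-H3 and C7-C9 break. What is called its class here: steps of two public data sets, computed anew, whose bonds form, break and change in order between the same elements and in the same pattern as this one's.

The reactant `C=[C:9](C)[C:7](=O)[OH:3]` is methacrylic acid, a carboxylic acid whose carboxyl carbon, C7, is attached to the alkene carbon C9. As drawn, C9 carries three substituents: a methylene end through a double bond, a methyl group, and C7. It bears no hydrogen. C7 also has three neighbours: C9, a carbonyl oxygen joined through a double bond, and the hydroxyl oxygen O3. O3 is singly bonded to C7 and to H3, the hydrogen of the hydroxyl group. The named atoms thus make up an open chain, H3-O3-C7-C9, whose two ends are unbonded in the reactant. The new C9-H3 bond joins those ends. At the saddle point, the reacting atoms C9, C7, O3 and H3 form a ring of four atoms. The methylene end, the methyl group and the carbonyl oxygen carry none of the bonds that break or form; they stay attached to the same atoms throughout the step. In the same step, C7-O3 rises to a double bond. Two molecules leave the step: `C=[CH:9]C`, propene, in which C9 now bears the former H3 where it bore C7, and `O=[C:7]=[O:3]`, carbon dioxide, in which C7 bears two double bonds to oxygen and no bond to carbon.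

Geometries from B3LYP-D3(BJ)/def2-SVP; on them electronic energies in the gas phase, barriers from the minimum at the reactant end of the path. Between B3LYP/def2-SVP and B3LYP-D3(BJ)/def2-SVP this step's barrier moves by +0.2 kcal/mol: from 62.8 kcal/mol to 63.0 kcal/mol. For that change the class's median is 0.0 kcal/mol over 194 steps computed alike; eight of ten lie between -0.4 kcal/mol and +0.4 kcal/mol; this step lies inside that span. Between B3LYP/def2-SVP and B3LYP-D3(BJ)/def2-SVP the class's median move is small, 0.0 kcal/mol: on a next step of this class computed alike it is the allowance that counts: 0.4 kcal/mol around the barrier at B3LYP/def2-SVP with the median added, as in eight of ten or more of these steps. For this step the sum is 62.8 kcal/mol and the barrier at B3LYP-D3(BJ)/def2-SVP 63.0 kcal/mol: 0.2 kcal/mol apart, within the allowance; without the median added the miss is 0.2 kcal/mol; this step is one of the 194 steps counted.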